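`Clc1ccc(/[CH:5]=[S+:4]/[O-:3])cc1.Cl[C:6]#[CH:7]`

Notes for myself on one change in one cycloaddition. One partner is the same in both members, `[O-:3]/[S+:4]=[CH:5]/c1ccc(Cl)cc1`. C5 is double-bonded to S4 and holds a hydrogen and the chlorine-bearing aryl ring, and S4 carries O3, with a formal plus on sulfur and a formal minus on oxygen. The other partner is a terminal alkyne: C7 holds a hydrogen and C6 holds the group that varies, chlorine in `[CH:7]#[C:6]Cl` and methyl in `[CH:7]#[C:6]C`. So the change sits directly on a reacting atom, and C7 is its neighbour. C5-C7 forms and O3-C6 forms, closing a ring of five atoms: O3, S4, C5, C7 and C6. The products are `ClC1=C[C@@H](c2ccc(Cl)cc2)SO1` for the chloro member and `CC1=C[C@H](c2ccc(Cl)cc2)SO1` for the methyl member.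

The forecaster reasoned that the decisive orbital interaction would run from the occupied orbital of the sulfur partner into the empty orbital of the alkyne. It thought chlorine would lower that empty orbital and polarize the triple bond. It expected a methyl group to do the opposite, and it reasoned that the methyl hydrogens would also crowd the approaching oxygen. The forecaster concluded that the chloro member would have the lower barrier by a definite gap.

Unless something else is named, an energy here is an electronic energy at ωB97M-V/def2-TZVP on geometries from B3LYP-D3(BJ)/def2-SVP in the gas phase, and a barrier is counted from the separated molecules. The blind forecast that the chloro member would have the lower barrier does not hold: the barrier in electronic energy above the separated molecules at ωB97M-V/def2-TZVP//B3LYP-D3(BJ)/def2-SVP in the gas phase for the methyl member, 18.3 kcal/mol, is lower than that for the chloro member, 19.4 kcal/mol. Now the size of the gap: the blind forecast of 2.5 kcal/mol for the gap by which the chloro member would lie below the other, both barriers taken in electronic energy above the separated molecules at ωB97M-V/def2-TZVP//B3LYP-D3(BJ)/def2-SVP in the gas phase, came out 3.6 kcal/mol too large. Read from the methyl member to the chloro member, the barrier in electronic energy above the separated molecules at ωB97M-V/def2-TZVP//B3LYP-D3(BJ)/def2-SVP in the gas phase of the chloro member lies 1.1 kcal/mol above that of the methyl member. Beside that stands a second pair of barriers: the barrier in electronic energy above the separated molecules at B3LYP-D3(BJ)/def2-SVP in the gas phase for the methyl member, 9.6 kcal/mol, is lower than that for the chloro member, 11.0 kcal/mol. At the product end of the step, the reaction energy in electronic energy between the separate, relaxed molecules of the two sides at ωB97M-V/def2-TZVP//B3LYP-D3(BJ)/def2-SVP in the gas phase for the chloro member, -57.7 kcal/mol, is lower than that for the methyl member, -53.5 kcal/mol.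

Now the transition states themselves. In both members the reacting atoms O3, S4, C5, C7 and C6 form a ring of five atoms. By bond order is meant the Wiberg bond order in the IAO basis, at B3LYP-D3(BJ)/def2-SVP. With that in hand, the two members are about the same in the share of its change in bond order that C5-C7 has made and the share of its change in bond order that O3-C6 has made, all at the transition state. On position along the path, the transition state is early in both members.

Next, the single distances. The group stands on C6. The next bond to ask about is O3-C6. O3-C6 at the transition state of the methyl member, 2.24 Å, is longer than that bond at the transition state of the chloro member, 2.19 Å. Then comes the other new bond, the one that ends at the neighbouring atom C7. C5-C7 at the transition state of the methyl member, 2.14 Å, is shorter than that bond at the transition state of the chloro member, 2.22 Å.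

Does the C5-C7 distance go along with the barrier in this pair?

In this pair the lower barrier in electronic energy above the separated molecules at ωB97M-V/def2-TZVP//B3LYP-D3(BJ)/def2-SVP in the gas phase goes with the shorter C5-C7 distance at the transition state.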